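Which bonds have to be made and broken in `C[C:6]#[C:5]C.COc1cccc([S:3][OH:8])c1>>COc1cccc([S@:3](/[C:5](C)=[CH:6]/C)=[O:8])c1`?

As drawn, from left to right, this step is a syn addition of a sulfenic acid to an alkyne over five centres, giving the vinyl sulfoxide.

The new bonds are C6-H8 and C5-S3, and the bond that breaks is O8-H8. H8 passes from O8 to C6.

What are the molecules on the left? The alkyne is a carbon chain with C5 and C6 joined by the triple bond and a methyl group on each of them. The sulfenic acid has a benzene ring that carries a methoxy group and, meta to it, S3. S3 is bonded to the hydroxyl group made up of O8 and H8.

What stands on the right? There is one molecule, the vinyl sulfoxide, and it contains the atoms of both molecules on the left.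

What sits at the reacting atoms in that product? C5 carries its methyl group and S3, and C6 carries its methyl group and the former H8. C5 and C6 are joined by a double bond, with S3 and H8 cis across it. S3 bears the aryl ring, C5 and O8. The sulfur-oxygen bond is drawn double, and S3 is drawn as a stereocentre of one configuration.

Each reaction energy is taken between the separate, relaxed molecules of the two sides; the two levels differ in how the energy is computed, not in the structures: the geometries are those of B3LYP-D3(BJ)/def2-SVP; all energies are electronic energies in the gas phase.

From B3LYP-D3(BJ)/def2-SVP to ωB97M-V/def2-TZVP this step's reaction energy goes from -22.6 kcal/mol to -27.9 kcal/mol, a shift of -5.3 kcal/mol.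

Within the class, over 289 counted steps, the median shift is -4.4 kcal/mol, with eight of ten between -5.1 kcal/mol and -2.8 kcal/mol; this step, one of those counted, lies under that span.

For a further step in this class, take 4.4 kcal/mol off the value at B3LYP-D3(BJ)/def2-SVP, and the result estimates that step's reaction energy at ωB97M-V/def2-TZVP, give or take 1.6 kcal/mol, that span's farthest reach from its median; the margin tells how well the one level can stand in for the other in this class, not how accurate either is.

On this step: -22.6 kcal/mol less 4.4 kcal/mol gives -27.0 kcal/mol, where ωB97M-V/def2-TZVP gives -27.9 kcal/mol, 0.9 kcal/mol away, inside the margin; a step beyond the span's end nearer the median can still lie inside the margin, which is the span's longer side.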